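`CC[C:6](CCC#N)([CH2:9]C)[S@:7](C)=[O:4]`

Four groups sit on C6: two ethyl groups, a two-carbon chain that ends in a cyano group, and the sulfur S7, which itself bears a methyl group and the oxygen O4. C9 is the methylene carbon of one of those ethyl groups, directly bonded to C6, and H9 is one of the hydrogens on C9. The step as drawn is `CC[C:6](CCC#N)([CH2:9]C)[S@:7](C)=[O:4]>>CC/[C:6](CCC#N)=[CH:9]\C.C[S:7][OH:4]`.

Which bonds change? H9-C9 breaks, H9-O4 forms, C6-S7 breaks, S7-O4 drops to a single bond, and C9-C6 rises to a double bond. Two molecules leave the step: the alkene `C/[CH:9]=[C:6](\CC)CCC#N` and `C[S:7][OH:4]`, in which S7 keeps its methyl group and O4 now carries the former H9. The step drawn here, read from left to right, is a sulfoxide syn elimination.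

That leaves the energies. How high does the saddle point stand above the reactant, what is the reaction energy, and how far do these two numbers differ from one level to another? The saddle point and the minima on both sides were optimised at B3LYP-D3(BJ)/def2-SVP, and every other level here is a single point on those structures. The setting, unless another is named: electronic energy, B3LYP-D3(BJ)/def2-SVP, the gas phase, with a barrier measured from the reactant at its lowest located minimum. For the saddle point of this step, the calculation gives a 21.8 kcal/mol barrier at B3LYP-D3(BJ)/def2-SVP in the gas phase, in electronic energy, above the reactant at its lowest located minimum. The two sides of the reaction are separated by a reaction energy of 10.4 kcal/mol at B3LYP-D3(BJ)/def2-SVP in the gas phase, in electronic energy, between the separate, relaxed molecules of the two sides.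

What does B3LYP-D3(BJ)/6-31G(d) make of the same structures? The saddle point now stands at a 25.2 kcal/mol barrier at B3LYP-D3(BJ)/6-31G(d)//B3LYP-D3(BJ)/def2-SVP in the gas phase, in electronic energy, above the reactant at its lowest located minimum. For the two sides, this single point yields a reaction energy of 13.3 kcal/mol at B3LYP-D3(BJ)/6-31G(d)//B3LYP-D3(BJ)/def2-SVP in the gas phase, in electronic energy, between the separate, relaxed molecules of the two sides. Set against the geometry's own level, going from B3LYP-D3(BJ)/def2-SVP to B3LYP-D3(BJ)/6-31G(d)//B3LYP-D3(BJ)/def2-SVP, in electronic energy in the gas phase, raises the barrier, counted from the reactant at its lowest located minimum, by 3.4 kcal/mol.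

Now a change of functional as well: what comes of M06-2X/6-311+G(d,p)? Here the step has a 29.4 kcal/mol barrier at M06-2X/6-311+G(d,p)//B3LYP-D3(BJ)/def2-SVP in the gas phase, in electronic energy, above the reactant at its lowest located minimum. Its two sides stand apart by a reaction energy of 8.5 kcal/mol at M06-2X/6-311+G(d,p)//B3LYP-D3(BJ)/def2-SVP in the gas phase, in electronic energy, between the separate, relaxed molecules of the two sides. As a shift, going from B3LYP-D3(BJ)/def2-SVP to M06-2X/6-311+G(d,p)//B3LYP-D3(BJ)/def2-SVP, in electronic energy in the gas phase, raises the barrier, counted from the reactant at its lowest located minimum, by 7.6 kcal/mol.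

What of M06-2X/def2-TZVP, with its other basis set? The saddle point stands at a 33.4 kcal/mol barrier at M06-2X/def2-TZVP//B3LYP-D3(BJ)/def2-SVP in the gas phase, in electronic energy, above the reactant at its lowest located minimum. The two sides come out with a reaction energy of 14.2 kcal/mol at M06-2X/def2-TZVP//B3LYP-D3(BJ)/def2-SVP in the gas phase, in electronic energy, between the separate, relaxed molecules of the two sides. Measured as a shift, going from B3LYP-D3(BJ)/def2-SVP to M06-2X/def2-TZVP//B3LYP-D3(BJ)/def2-SVP, in electronic energy in the gas phase, raises the barrier, counted from the reactant at its lowest located minimum, by 11.6 kcal/mol.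

One level remains: what does ωB97M-V/def2-TZVP give for this saddle point? The calculation there arrives at a 34.5 kcal/mol barrier at ωB97M-V/def2-TZVP//B3LYP-D3(BJ)/def2-SVP in the gas phase, in electronic energy, above the reactant at its lowest located minimum. For the separated sides it has a reaction energy of 15.8 kcal/mol at ωB97M-V/def2-TZVP//B3LYP-D3(BJ)/def2-SVP in the gas phase, in electronic energy, between the separate, relaxed molecules of the two sides. As for the shift, going from B3LYP-D3(BJ)/def2-SVP to ωB97M-V/def2-TZVP//B3LYP-D3(BJ)/def2-SVP, in electronic energy in the gas phase, raises the barrier, counted from the reactant at its lowest located minimum, by 12.7 kcal/mol.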